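The azimine `CC(=O)[N-:8]/[N+:9](C)=[N:5]/C` carries an acetyl group on N8, the nitrogen with the formal negative charge. The central nitrogen N9, with the formal positive charge, bears a methyl group, and N5, joined to N9 by the drawn double bond, bears a second methyl group. The alkene `C=CC[CH:7]=[CH2:3]` has two carbon-carbon double bonds; the one that reacts joins C7, which bears the allyl group, to the methylene end C3. The reaction as drawn is `CC(=O)[N-:8]/[N+:9](C)=[N:5]/C.C=CC[CH:7]=[CH2:3]>>C=CC[C@@H:7]1[N:5](C)[N:9](C)[N:8](C(C)=O)[CH2:3]1`.

As drawn, from left to right, this step is a 1,3-dipolar cycloaddition of an azimine to an alkene.

Two bonds form in this step, N5-C7 and N8-C3. N5, with its methyl group, pairs with the allyl-bearing carbon C7; N8, with its acetyl group, pairs with the methylene end C3. N9 stands in neither new bond. N5-N9 drops to a single bond, and C7-C3 drops to a single bond. The drawn product holds a five-membered ring of three nitrogens and two carbons. The path treated here has the exo shape, with the allyl group as its reference group. The drawing leaves open how high the path climbs and where along it the transition state stands.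

Two conventions apply from here on. Barriers are counted from the complex of the two partners; unless something else is named they are given in electronic energy, in the gas phase, at B3LYP-D3(BJ)/def2-SVP. Bond orders are Wiberg bond orders in the IAO basis and charges are IAO charges.

The pairs to look at are N5 with C7 and N8 with C3. 3% into the stretch of the path in which the bonds change, the electronic energy at B3LYP-D3(BJ)/def2-SVP in the gas phase stands at 3.6 kcal/mol above the complex of the two partners; N5-C7 is 2.64 Å long (bond order 0.06), N8-C3 is 2.73 Å long (0.05).

Where does the transition state lie on this path? The transition state comes at 51% of the stretch of the path in which the bonds change. How far have the bond changes come at that saddle point? Judged by how far the bond changes have come, the transition state is early. How high does the saddle point stand? The calculation gives a barrier in electronic energy above the complex of the two partners at B3LYP-D3(BJ)/def2-SVP in the gas phase that comes to 11.5 kcal/mol. Beside it stands a barrier in electronic energy above the complex of the two partners at ωB97M-V/def2-TZVP//B3LYP-D3(BJ)/def2-SVP in the gas phase that comes to 15.1 kcal/mol.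

How does the path run through the bond changes? Along the path the bonds change in one stage.

Then the look returns to N5 with C7 and N8 with C3. 100% into the stretch of the path in which the bonds change, the electronic energy at B3LYP-D3(BJ)/def2-SVP in the gas phase stands at 22.4 kcal/mol below the complex of the two partners; N5-C7 is 1.53 Å long (bond order 0.95), N8-C3 is 1.59 Å long (0.91). At 100% of that stretch the path is not yet at its end: the energy there lies 8.8 kcal/mol above the minimum at the product end of the path. The step as a whole has a reaction energy in electronic energy between the minima at the two ends of the path at B3LYP-D3(BJ)/def2-SVP in the gas phase that comes to -31.2 kcal/mol.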